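What has to happen to the atoms when these two molecules become one, in `COc1cccc([C:3](=[O:5])[CH:9]=[C:6]=[O:2])c1.CO[C:4]#[CH:7]>>COc1cccc(-[c:3]2[o:5][c:4](OC)[cH:7][c:6](=[O:2])[cH:9]2)c1`?

Two bonds have to be made, O5-C4 and C6-C7, and the drawing has every other pair of bonded atoms still bonded in the product. As drawn, from left to right, this step is a [4+2] cycloaddition of an alpha-oxoketene with an alkyne to a 4H-pyran-4-one. Take the left-hand molecule atom by atom. It is built on a chain of three carbons: C3 is a ketone carbon, double-bonded to O5; C9 carries one hydrogen and links C3 to C6; and C6 is the central ketene carbon, double-bonded to both C9 and O2. C3 also bears a benzene ring with a methoxy group meta to C3. The partner is methoxyacetylene, a two-carbon alkyne: C4 bears the methoxy group through its oxygen, and C7 is the terminal carbon with one hydrogen. Neither side carries a formal charge. The new O5-C4 bond joins the ketone oxygen to the alkyne carbon with the methoxy group, and the new C6-C7 bond joins the ketene carbon to the terminal alkyne carbon. The product is one six-membered ring of five carbons and one oxygen, running O5, C4, C7, C6, C9, C3 and back to O5. In that ring, O5-C3 drops to a single bond, C9-C6 drops to a single bond, and C3-C9 rises to a double bond. The triple bond C4-C7 of the alkyne is drawn as a double bond in the ring. O2 is the ketone oxygen on C6, outside the ring, and O5 stands between C3, with its aryl group, and C4, with its methoxy group.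

Each reaction energy is taken between the separate, relaxed molecules of the two sides; one set of geometries, optimised at B3LYP-D3(BJ)/def2-SVP, serves both levels; electronic energies in the gas phase are used throughout. From B3LYP/def2-SVP to B3LYP-D3(BJ)/def2-SVP this step's reaction energy goes from -67.6 kcal/mol to -73.8 kcal/mol; that is a shift of -6.2 kcal/mol. In this class, with 277 steps counted, the shift has its median at -6.0 kcal/mol; -7.2 kcal/mol to -4.8 kcal/mol holds eight of ten; among those counted, this step lies inside that span. For a further step of this class, take 6.0 kcal/mol off the value at B3LYP/def2-SVP, and the result estimates its reaction energy at B3LYP-D3(BJ)/def2-SVP, give or take 1.2 kcal/mol (how far the span above reaches from its median); what the margin covers is the shift's spread among the counted steps, not the error of either level. Applied to this step, the rule turns -67.6 kcal/mol into -73.6 kcal/mol (less 6.0 kcal/mol); the calculation at B3LYP-D3(BJ)/def2-SVP has -73.8 kcal/mol; the difference, 0.2 kcal/mol, is inside the margin.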